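A: In `O=[C:1]1[C@H:4]2[CH:11]=[C:3](C(F)(F)F)[C@@H:6]([O:10]1)[C:7](c1cccs1)=[CH:9]2>>O=[C:1]=[O:10].FC(F)(F)[c:3]1[cH:11][cH:4][cH:9][c:7](-c2cccs2)[cH:6]1`, C6 carries the bridging oxygen O10 and stands between C3, which bears the trifluoromethyl group, and C7, which bears the thienyl group.

B: And at the other bridgehead?

A: C4 carries the carbonyl carbon C1 and stands between C9 and C11, each a ring carbon with one hydrogen. C11-C3 and C9-C7 are drawn double.

B: Which bonds break as drawn?

A: Two: C4-C1 and C6-O10. As drawn, from left to right, this step is a retro-Diels-Alder loss of carbon dioxide from the bicyclic adduct of a 2-pyrone and an alkyne.

B: What remains of the ring?

A: A benzene ring, with the trifluoromethyl group on C3 and the thienyl group on C7, and these two carbons both flank C6.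

B: What would one expect from these structures alone?

A: The forecaster reasoned that losing carbon dioxide and gaining a benzene ring should make the step strongly downhill. It expected an early transition state on that account.

B: And the height of the climb?

A: The forecaster reasoned that the same driving force would keep the barrier in check.

B: Would the two bonds go in step?

A: The forecaster judged the carbon-oxygen bond to be the weaker and more polarized of the two. It expected C6 to be stabilized through C7 and the thienyl ring (mistakenly, as a charge at C6 cannot spread into a group on C7, the middle carbon of an allyl unit), so in its view C6-O10 should break ahead of C4-C1.

B: Any intermediate on the way?

A: The forecaster expected none, just one transition state in one continuous stage.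

B: Then let us walk the path.

A: The level is B3LYP-D3(BJ)/def2-SVP in the gas phase and the energies are given in electronic energy, unless something else is named; a barrier is counted from the minimum at the reactant end of the path. Charges are IAO charges and bond orders are Wiberg bond orders in the IAO basis. Watch C4-C1 and C6-O10: 5% into the stretch of the path in which the bonds change, the electronic energy at B3LYP-D3(BJ)/def2-SVP in the gas phase stands at 6.3 kcal/mol above the minimum at the reactant end of the path; C4-C1 is 1.59 Å long (bond order 0.85), C6-O10 is 1.60 Å long (0.81).

B: Where does the transition state lie?

A: The transition state comes at 36% of the stretch of the path in which the bonds change. The blind forecast that the transition state would be early does not hold: judged by how far the bond changes have come at the transition state, 41% on average (under 40% early, over 60% late), the transition state is central; the per cent of the stretch says where it lies on the way, which is another measure.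

B: How high is it?

A: The calculation gives a barrier in electronic energy above the minimum at the reactant end of the path at ωB97M-V/def2-TZVP//B3LYP-D3(BJ)/def2-SVP in the gas phase that comes to 20.9 kcal/mol. Beside it stands a barrier in electronic energy above the minimum at the reactant end of the path at B3LYP-D3(BJ)/def2-SVP in the gas phase that comes to 16.7 kcal/mol. On the height, the blind forecast of 23.0 kcal/mol for the barrier in electronic energy above the minimum at the reactant end of the path at B3LYP-D3(BJ)/def2-SVP in the gas phase was 6.3 kcal/mol too high.

B: Do C4-C1 and C6-O10 change one after the other?

A: C6-O10 reaches half of its change at 37% of the stretch of the path in which the bonds change, and C4-C1 reaches half of its change at 48% of that stretch. The blind forecast that C6-O10 would change before C4-C1 along the path has the numbers leaning for it: they put C6-O10 ahead, though not by enough on every measure for a firm call. As for the shape of the path, the forecast that the path would run in one stage holds: along the path the bonds change in one stage.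

B: What do C4-C1 and C6-O10 look like further along?

A: 50% into the stretch of the path in which the bonds change, the electronic energy at B3LYP-D3(BJ)/def2-SVP in the gas phase stands at 13.1 kcal/mol above the minimum at the reactant end of the path; C4-C1 is 1.91 Å long (bond order 0.42), C6-O10 is 2.02 Å long (0.27). At 50% of that stretch the path is not yet at its end: the energy there lies 64.6 kcal/mol above the minimum at the product end of the path. The step as a whole has a reaction energy of -51.5 kcal/mol in electronic energy between the minima at the two ends of the path at B3LYP-D3(BJ)/def2-SVP in the gas phase.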